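Which groups sit at the reacting atoms of this allylic selenoxide, and which bonds does its rearrangement make and break?

Start with the drawing, `C[Se@@:7]([CH2:4][C:3](c1ccc(Cl)cc1)=[CH2:8])=[O:1]>>C[Se:7][O:1][CH2:8][C:3](c1ccc(Cl)cc1)=[CH2:4]`, and read off the neighbours of each reacting atom. The step drawn here, read from left to right, is a [2,3]-sigmatropic rearrangement of an allylic sulfoxide or selenoxide (the Mislow-Evans type).

On the left, Se7 carries a methyl group, the oxygen O1 by a double bond, and the methylene carbon C4. C4 is joined by a single bond to C3. C3 bears a para-chlorophenyl group and is double-bonded to C8, a terminal methylene carbon. Se7 is drawn with a defined configuration on this side.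

On the right stands an open chain of the methyl group, Se7, O1, C8 and C3, and C3 bears the para-chlorophenyl group and the terminal methylene carbon C4. Se7 has no configuration drawn on this side.

C8-O1 forms, and C4-Se7 breaks. Se7-O1 drops to a single bond, C8-C3 drops to a single bond, and C3-C4 rises to a double bond. At the transition state the reacting atoms form a ring of five atoms.

All energies are electronic energies in the gas phase; each reaction energy is taken between the reactant and the product, each at its lowest located minimum; the two levels differ in how the energy is computed, not in the structures: the geometries are those of B3LYP-D3(BJ)/def2-SVP. The reaction energy of this step is -17.8 kcal/mol at B3LYP-D3(BJ)/def2-SVP, -10.7 kcal/mol at B3LYP-D3(BJ)/def2-TZVP; that is a shift of +7.1 kcal/mol. Within the class, over 139 counted steps, the same change of level shifts the reaction energy by +11.6 kcal/mol in the median, by +6.5 kcal/mol to +13.0 kcal/mol in eight of ten; this step is among those counted and lies inside that span. With a further step of this class in hand, the estimate of the reaction energy at B3LYP-D3(BJ)/def2-TZVP is the value at B3LYP-D3(BJ)/def2-SVP plus 11.6 kcal/mol, allowing 5.1 kcal/mol, that span's farthest reach from its median; the margin tells how well the one level can stand in for the other in this class, not how accurate either is. For this step the rule yields -17.8 kcal/mol plus 11.6 kcal/mol, that is -6.2 kcal/mol; the value computed at B3LYP-D3(BJ)/def2-TZVP is -10.7 kcal/mol; the difference, 4.5 kcal/mol, is inside the margin.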